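How does the aryl radical in this molecule reach its own allyl group, and what does that cost?

Which bond has to form, and how high is the barrier in front of it? Begin with the drawn reaction: `C(Oc1c(cc(CN2CCc3c(C2)c(C(NCC)=O)no3)c(O)[c:9]1)Cl)[CH:7]=[CH2:2]>>C1CN(Cc2c(noc21)C(=O)NCC)Cc1c([c:9]2c(c(c1)Cl)OC[C@H:7]2[CH2:2])O`. As drawn, the step is a five-membered ring closure by an aryl radical on an allyl group.

Let us read the reactant atom by atom. C9 is a ring carbon that carries no hydrogen, and it is the radical centre. One of its ring neighbours bears the hydroxyl group. The other bears the ether oxygen, and that oxygen is joined to a methylene group. This methylene group is bonded to C7, and C7 is double-bonded to the terminal carbon C2. Chlorine stands on the next ring carbon beyond the one with the ether oxygen.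

Now compare the product. The C7-C9 bond forms, and C2-C7 turns into a single bond. C2 is a methylene end carrying the unpaired electron, attached to the new ring at C7.

Two questions remain open. How far apart are C7 and C9 at the saddle point, and what has happened to the double bond there? The optimised structure has a C7-C9 separation of 2.35 Å at the transition state, beside C2-C7 measuring 1.34 Å at the saddle. The reactant, for comparison, has a C2-C7 distance of 1.32 Å at the start of the path. In the product we find a C7-C9 length of 1.52 Å at the product end of the path, together with a C2-C7 distance of 1.48 Å at the product end of the path.

Then how high does the barrier lie, and where does the step finish? For these energies, note that counting starts at the minimum on the reactant side, in gas-phase electronic energy. Behind energies and coordinates stands a neural network potential, OrbMol v2. The radical meets a 2.1 kcal/mol barrier. The ring closure comes with a -35.9 kcal/mol reaction energy, between the minima at either end. The barrier belongs to a single initial conformer. The potential was fitted to ωB97M-V/def2-TZVPD.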